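`C[c:6]1[n:10][n:5][cH:8][n:9][n:4]1.[CH:11]#[CH:2]`

The ring carries one substituent: a methyl group on C6. The opposite ring carbon, C8, bears a hydrogen and nothing else. Each of these two carbons sits between two ring nitrogens: C6 has N4 and N10 beside it, and C8 has N5 and N9. The four nitrogens stand in two adjacent pairs, N4 with N9 and N10 with N5. The partner is plain acetylene, C11 and C2, with one hydrogen on each carbon and no other group.

As drawn, the step reads `C[c:6]1[n:10][n:5][cH:8][n:9][n:4]1.[CH:11]#[CH:2]>>C[C@@:6]12[N:10]=[N:5][C@@H:8]([N:9]=[N:4]1)[CH:2]=[CH:11]2`.

As drawn, from left to right, this step is a Diels-Alder reaction of an azine with an alkyne.

Two bonds form, C6-C11 and C8-C2, so the two alkyne carbons end up bridging the two ring carbons across the ring. In the drawn product N4-N9 and N10-N5 are double bonds, C11-C2 drops to a double bond, and C6 and C8 each carry four single bonds.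

From these structures the forecaster reasoned that the methyl group would raise the barrier slightly, and that acetylene would bring no donor to lower it. The forecaster thought that C8 should be the more electrophilic carbon, so C8-C2 should run ahead of C6-C11 along the path. It pictured one transition state and one stage, with no intermediate. The forecaster argued that a strongly exothermic step should reach its transition state early.

Now the calculation. Energies are given in electronic energy at B3LYP-D3(BJ)/def2-SVP in the gas phase and a barrier is counted from the complex of the two partners, unless something else is named. Also, by bond order is meant the Wiberg bond order in the IAO basis.

Take the pairs C6 with C11 and C8 with C2: at 2% of the stretch of the path in which the bonds change, the electronic energy at B3LYP-D3(BJ)/def2-SVP in the gas phase is 9.0 kcal/mol above the complex of the two partners, with C6-C11 at 2.61 Å (bond order 0.05), C8-C2 at 2.60 Å (0.06).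

Where does the transition state lie? The transition state is reached at 42% of the stretch of the path in which the bonds change. The blind forecast that the transition state would be early holds: early or late is judged here by the bond orders: on average the two forming bonds have come 31% of their way at the transition state (early under 40%, late over 60%), which makes it early; the place on the way, in per cent of the stretch, is a second measure.

How high does the path climb? The calculation gives a barrier of 21.6 kcal/mol in electronic energy above the complex of the two partners at ωB97M-V/def2-TZVP//B3LYP-D3(BJ)/def2-SVP in the gas phase. Next to it stands a barrier of 19.1 kcal/mol in electronic energy above the complex of the two partners at B3LYP-D3(BJ)/def2-SVP in the gas phase. The blind forecast of 16.0 kcal/mol for the barrier in electronic energy above the complex of the two partners at B3LYP-D3(BJ)/def2-SVP in the gas phase proved 3.1 kcal/mol too low.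

And the order of the two new bonds? C8-C2 is half changed at 55% of the stretch of the path in which the bonds change, and C6-C11 is half changed at 56% of that stretch. The blind forecast that C8-C2 would change before C6-C11 along the path stays open: the calculation does not settle it.

How many stages does the path have? The forecast that the path would run in one stage holds: the path has a single stage.

Now C6-C11 and C8-C2 again: at 51% of the stretch of the path in which the bonds change, the electronic energy at B3LYP-D3(BJ)/def2-SVP in the gas phase is 17.3 kcal/mol above the complex of the two partners, with C6-C11 at 2.10 Å (bond order 0.44), C8-C2 at 2.05 Å (0.47).

From the point at 51% of that stretch the energy has 54.1 kcal/mol yet to fall to the minimum at the product end of the path. The whole step comes to a reaction energy of -36.8 kcal/mol in electronic energy between the minima at the two ends of the path at B3LYP-D3(BJ)/def2-SVP in the gas phase.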